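The cyclopropyl member: `C[N+:4](C)([O-:9])[CH2:8]/[CH:7]=[CH:1]/C1CC1>>C[N:4](C)[O:9][C@@H:1](C1CC1)[CH:7]=[CH2:8]`

The isobutyl member: `CC(C)C/[CH:1]=[CH:7]/[CH2:8][N+:4](C)(C)[O-:9]>>CC(C)C[C@H:1]([CH:7]=[CH2:8])[O:9][N:4](C)C`

As drawn, from left to right, either reaction is a [2,3]-Meisenheimer rearrangement of an allylic amine oxide.

One change between the two structures: the group on C1 is cyclopropyl in the cyclopropyl member and isobutyl in the isobutyl member. The cyclopropyl group is a three-membered carbon ring bound through one ring carbon; the isobutyl group binds through a methylene that carries a carbon with two methyl groups. C1 is one end of the alkene in each reactant, and it gains a bond. The changed group sits directly on that reacting atom. Everything else is common to both. N4 carries two methyl groups, O9 and C8, with a formal plus on N4 and a formal minus on O9. C8 is a methylene joined to C7, and C7 is double-bonded to C1. The atoms in play run O9, N4, C8, C7, C1. In both reactions C1-O9 forms and C8-N4 breaks. C7-C8 rises to a double bond and C1-C7 drops to a single bond. Each product is a neutral hydroxylamine ether: O9 links N4, still holding its two methyl groups, to C1. C1 now carries a hydrogen, the changed group, O9 and a terminal vinyl group made of C7 and C8.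

The barriers are given in electronic energy, in the gas phase; one set of geometries, from B3LYP-D3(BJ)/def2-SVP, serves both levels; either member's barrier starts from the reactant at its lowest located minimum; a gap is called only where it is larger than 1.0 kcal/mol.

At B3LYP/def2-SVP the calculation gives 10.7 kcal/mol for the cyclopropyl member and 11.4 kcal/mol for the isobutyl member; the gap, 0.7 kcal/mol, is too close to call.

At B3LYP-D3(BJ)/def2-SVP one finds a barrier of 9.9 kcal/mol for the cyclopropyl member and of 11.9 kcal/mol for the isobutyl member; the cyclopropyl member's is the lower by 2.0 kcal/mol.

From B3LYP/def2-SVP to B3LYP-D3(BJ)/def2-SVP the cyclopropyl member's barrier moves by -0.8 kcal/mol and the isobutyl member's by +0.5 kcal/mol; the gap, the isobutyl member's barrier less the cyclopropyl member's, goes from +0.7 kcal/mol to +2.0 kcal/mol: a move of 1.3 kcal/mol.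

Over 128 counted pairs, made of 81 reactions of this class, a gap moves by 0.4 kcal/mol in the median where a barrier moves by 0.7 kcal/mol (sizes alone), and by 0.6 kcal/mol or less in eight pairs of ten; of the 71 pairs with a called gap at B3LYP/def2-SVP the order is the same at B3LYP-D3(BJ)/def2-SVP for 57, the other way round for none and too close to call for 14; this pair is one of those counted.

When a further pair of the class is taken up, carry the gap over from B3LYP/def2-SVP to B3LYP-D3(BJ)/def2-SVP unchanged and allow 0.6 kcal/mol, which covers eight cases of ten; against a gap's 0.4 kcal/mol, a barrier's own median move is 0.7 kcal/mol: more, but not twice as much; what is counted is what the change of level does to a pair's gap, not the error of either level.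

This pair's own move of the gap, 1.3 kcal/mol, lies beyond the 0.6 kcal/mol that covers eight cases of ten; too close to call at B3LYP/def2-SVP, the pair's order is called at B3LYP-D3(BJ)/def2-SVP: the cyclopropyl member has the lower barrier.

How often such an estimate holds was counted on some computed cases of the class; for further cases it may hold less often.

On the same geometries the more reliable ωB97M-V/def2-TZVP gives barriers of 20.1 kcal/mol for the cyclopropyl member and 21.0 kcal/mol for the isobutyl member. By those values the two barriers are too close to rank.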